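Read the two molecules as drawn. The diene `[CH2:1]=[CH:7]/[CH:4]=[CH:2]/Cl` carries a chlorine atom on C2, while its other end, C1, is an unsubstituted methylene carbon. In `CC(=O)/[CH:5]=[CH:6]/C(F)(F)F` the double bond C5-C6 has an acetyl group on C5 and a trifluoromethyl group on C6.

Which bonds must change? C1-C5 forms and C2-C6 forms, giving the cyclohexene `CC(=O)[C@H:5]1[CH2:1][CH:7]=[CH:4][C@H:2](Cl)[C@@H:6]1C(F)(F)F`. C1-C7, C4-C2 and C5-C6 each drop to a single bond, and C7-C4 rises to a double bond. At the transition state the reacting atoms form a ring of six atoms, in the exo arrangement, with the acetyl carbonyl group s-cis to C5-C6.

How high would the barrier be, judged from the structures alone? The forecaster reasoned that the acetyl and trifluoromethyl groups both pull electrons from C5-C6 and should make it a good partner for a diene. It thought that the chlorine would leave the diene roughly neutral in reactivity. The forecaster assumed that the trifluoromethyl group meeting the chlorinated end would add something to the barrier, and that the exo arrangement would bring no extra help. For the reaction energy, the forecaster argued that turning two pi bonds into two sigma bonds should release energy, and that the lost conjugation of the enone would offset part of it.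

A convention is needed for the energies: what follows is electronic energy at ωB97M-V/def2-TZVP on geometries from B3LYP-D3(BJ)/def2-SVP in the gas phase wherever nothing else is named, with each barrier counted from the separated molecules. For the saddle point the calculation gives a barrier of 15.9 kcal/mol in electronic energy above the separated molecules at ωB97M-V/def2-TZVP//B3LYP-D3(BJ)/def2-SVP in the gas phase. The blind forecast of 19.0 kcal/mol for the barrier in electronic energy above the separated molecules at ωB97M-V/def2-TZVP//B3LYP-D3(BJ)/def2-SVP in the gas phase came out 3.1 kcal/mol too high.

The product side comes with a reaction energy in electronic energy between the separate, relaxed molecules of the two sides at ωB97M-V/def2-TZVP//B3LYP-D3(BJ)/def2-SVP in the gas phase that comes to -47.4 kcal/mol. On that quantity, the blind forecast of -28.0 kcal/mol for the reaction energy in electronic energy between the separate, relaxed molecules of the two sides at ωB97M-V/def2-TZVP//B3LYP-D3(BJ)/def2-SVP in the gas phase came out 19.4 kcal/mol too high.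

From where else can the climb be counted? The two partners form a complex, and from it the same saddle point has a barrier of 18.8 kcal/mol in electronic energy above the complex of the two partners at ωB97M-V/def2-TZVP//B3LYP-D3(BJ)/def2-SVP in the gas phase.

What do other levels say for the same geometries? Side by side, on the geometries optimised at B3LYP-D3(BJ)/def2-SVP, the saddle point's and those of the minima on both sides, the barrier in electronic energy above the separated molecules in the gas phase comes to 8.6 kcal/mol at B3LYP-D3(BJ)/def2-SVP, 12.2 kcal/mol at M06-2X/6-311+G(d,p), 15.9 kcal/mol at ωB97X-D/6-311+G(d,p) and 15.9 kcal/mol at ωB97M-V/def2-TZVP. Against the geometry's own level, in electronic energy in the gas phase, the change from B3LYP-D3(BJ)/def2-SVP to M06-2X/6-311+G(d,p)//B3LYP-D3(BJ)/def2-SVP raises the barrier, counted from the separated molecules, by 3.6 kcal/mol. Likewise, in electronic energy in the gas phase, the change from B3LYP-D3(BJ)/def2-SVP to ωB97X-D/6-311+G(d,p)//B3LYP-D3(BJ)/def2-SVP raises the barrier, counted from the separated molecules, by 7.3 kcal/mol.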